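`FC(F)(F)[C@H:5]([CH:6]=[CH2:8])[C@H:2](c1ccccc1)[CH:3]=[CH2:1]`

A: Begin with the ring in which the bonds change: the reacting atoms C1, C3, C2, C5, C6 and C8 form a ring of six atoms. As drawn, the step is `FC(F)(F)[C@H:5]([CH:6]=[CH2:8])[C@H:2](c1ccccc1)[CH:3]=[CH2:1]>>FC(F)(F)/[CH:5]=[CH:6]\[CH2:8][CH2:1]/[CH:3]=[CH:2]\c1ccccc1`.

B: What hangs on that ring?

A: C5 carries the trifluoromethyl group and C2 the phenyl ring, and each of the two also bears one hydrogen. C6 and C3 are the inner carbons of the two vinyl groups, and C8 and C1 are their methylene ends.

B: Which bonds must change?

A: C8-C1 forms, joining the two methylene ends, and C5-C2 breaks. C6-C5 rises to a double bond, and C2-C3 rises to a double bond. C8-C6 drops to a single bond, and C3-C1 drops to a single bond.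

B: And what does the drawn product hold?

A: The chain now runs C5, C6, C8, C1, C3, C2, with the trifluoromethyl group at one terminus and the phenyl ring at the other.

A: As drawn, from left to right, this step is a Cope rearrangement.

B: What do the numbers for C8-C1 and C5-C2 rest on?

A: What follows is electronic energy at B3LYP-D3(BJ)/def2-SVP in the gas phase, with each barrier counted from the minimum at the reactant end of the path, wherever nothing else is named. Also, charges are IAO charges and bond orders are Wiberg bond orders in the IAO basis.

B: How long are C8-C1 and C5-C2 on the way up, and how high is the energy there?

A: 27% into the stretch of the path in which the bonds change, the electronic energy at B3LYP-D3(BJ)/def2-SVP in the gas phase stands at 21.8 kcal/mol above the minimum at the reactant end of the path; C8-C1 is 2.43 Å long (bond order 0.14), C5-C2 is 1.88 Å long (0.72).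

B: With C8, C1, C5 and C2 in view, where does the transition state lie?

A: The transition state comes at 52% of the stretch of the path in which the bonds change. Judged by how far the bond changes have come at the transition state, 49% on average (under 40% early, over 60% late), the transition state is central; the per cent of the stretch says where it lies on the way, which is another measure. Along the path the bonds change in one stage.

B: How high is the barrier to forming C8-C1?

A: For the step that forms C8-C1, the calculation gives a barrier of 28.5 kcal/mol at B3LYP-D3(BJ)/def2-SVP in the gas phase, in electronic energy, above the minimum at the reactant end of the path. Beside it stands a barrier of 36.4 kcal/mol at ωB97M-V/def2-TZVP//B3LYP-D3(BJ)/def2-SVP in the gas phase, in electronic energy, above the minimum at the reactant end of the path.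

B: And C8-C1 and C5-C2 beyond the transition state?

A: 76% into the stretch of the path in which the bonds change, the electronic energy at B3LYP-D3(BJ)/def2-SVP in the gas phase stands at 21.3 kcal/mol above the minimum at the reactant end of the path; C8-C1 is 1.89 Å long (bond order 0.74), C5-C2 is 2.38 Å long (0.15). From the point at 76% of that stretch the energy has 27.1 kcal/mol yet to fall to the minimum at the product end of the path. The whole step has a -5.8 kcal/mol reaction energy at B3LYP-D3(BJ)/def2-SVP in the gas phase, in electronic energy, between the minima at the two ends of the path.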